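I start with the two molecules as drawn. The diene is `CO[C:2]1=[CH:3]C[CH:8]=[CH:1]1`. A methoxy group sits on C2. C2 is doubly bonded to C3 and singly bonded to C1, and C1 is doubly bonded to C8. A methylene group joins C3 to C8 and closes a five-membered ring. So C3 and C8 are the two ends of the diene. C3 stands right next to the carbon with the methoxy group, and C8 stands one atom further along. The partner is the aldehyde `FC(F)C[CH:5]=[O:4]`. Its carbon C5 is doubly bonded to O4 and carries a difluoroethyl group.

Now the fork. Each end of the diene must bond to one end of the aldehyde, and I see two ways to pair them. In the para pairing, C8-C5 forms and C3-O4 forms. I write one such path out in full: `CO[C:2]1=[CH:3]C[CH:8]=[CH:1]1.FC(F)C[CH:5]=[O:4]>>CO[C:2]1=[CH:1][C@H:8]2C[C@@H:3]1[O:4][C@H:5]2CC(F)F`. In the meta pairing, C3-C5 forms and C8-O4 forms. Either way C1-C2 rises to a double bond, while C2-C3, C1-C8 and C5-O4 each drop to a single bond. Each pairing also comes under two names, endo and exo, with the same bonds. That makes four paths. The endo para product is `COC1=C[C@H]2C[C@@H]1O[C@H]2CC(F)F` and the exo meta product is `COC1=C[C@@H]2C[C@H]1[C@@H](CC(F)F)O2`. The exo para product is `COC1=C[C@@H]2C[C@H]1O[C@H]2CC(F)F` and the endo meta product is `COC1=C[C@@H]2C[C@H]1[C@H](CC(F)F)O2`.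

What would one expect from the structures alone? The methoxy lone pair should push electron density into the diene. The forecaster reasoned that this would make C3 the most nucleophilic point of the diene. It thought that the two fluorines would leave C5 as the electron-poor end of the aldehyde. The forecaster judged that C3 to C5 would be the best-matched bond, with O4 closing onto C8. The forecaster expected that both meta paths would lie below both para paths, because the para pairing would put the electrophilic carbon at the less activated end. The forecaster reasoned that the endo arrangement would gain weak contacts between the chain and the diene. It expected that endo would lie slightly below exo within each pairing.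

Unless something else is named, an energy here is an electronic energy at ωB97M-V/def2-TZVP on geometries from B3LYP-D3(BJ)/def2-SVP in the gas phase and a barrier is counted from the separated molecules. The blind forecast that the barriers would rise in the order the endo meta path, the exo meta path, the endo para path and the exo para path holds: in rising order of the barrier in electronic energy above the separated molecules at ωB97M-V/def2-TZVP//B3LYP-D3(BJ)/def2-SVP in the gas phase: the endo meta path, 14.3 kcal/mol; the exo meta path, 15.5 kcal/mol; the endo para path, 20.9 kcal/mol; the exo para path, 22.5 kcal/mol.

Now I follow each path to its saddle point. At each transition state the reacting atoms form a ring of six atoms. I begin with a para path. The optimised structure has C8-C5 at 1.92 Å and C3-O4 at 2.13 Å at the transition state of the endo para path. For the meta pairing, the calculation finds C3-C5 at 1.91 Å and C8-O4 at 2.27 Å at the transition state of the exo meta path. Back in the para pairing, I see C8-C5 at 1.92 Å and C3-O4 at 2.16 Å at the transition state of the exo para path. The remaining path shows C3-C5 at 1.94 Å and C8-O4 at 2.22 Å at the transition state of the endo meta path.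

How far has each new bond come? Bond orders are Wiberg bond orders in the IAO basis, at B3LYP-D3(BJ)/def2-SVP. C8-C5 has covered 56% of the way to its product bond order at the transition state of the endo para path, and C3-O4 has covered 34% of the way to its product bond order. Turning to the meta pairing, C3-C5 has covered 56% of the way to its product bond order at the transition state of the exo meta path, and C8-O4 has covered 26% of the way to its product bond order. Back with para, C8-C5 has covered 56% of the way to its product bond order at the transition state of the exo para path, and C3-O4 has covered 33% of the way to its product bond order. For the remaining path, C3-C5 has covered 54% of the way to its product bond order at the transition state of the endo meta path, and C8-O4 has covered 27% of the way to its product bond order.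

Which of the two new bonds is in front on each path? C8-C5 is further along than C3-O4 at the transition state of the endo para path, and at the transition state of the exo meta path, C8-O4 is less advanced than C3-C5. C8-C5 is further along than C3-O4 at the transition state of the exo para path, and C3-C5 is further along than C8-O4 at the transition state of the endo meta path. And where does the saddle point stand along the path? The transition state is central in all four paths.

Now I settle the choice inside the meta pairing. The endo meta path is favoured over the exo meta path, of the paths computed, and the barrier in electronic energy above the separated molecules at ωB97M-V/def2-TZVP//B3LYP-D3(BJ)/def2-SVP in the gas phase of the endo meta path lies 1.2 kcal/mol below that of the exo meta path. Across the pairings, the barrier in electronic energy above the separated molecules at ωB97M-V/def2-TZVP//B3LYP-D3(BJ)/def2-SVP in the gas phase of the endo para path lies 6.6 kcal/mol above that of the endo meta path. The whole series spans a range of 8.2 kcal/mol between the lowest and the highest value of the barrier in electronic energy above the separated molecules at ωB97M-V/def2-TZVP//B3LYP-D3(BJ)/def2-SVP in the gas phase in the series.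

I want one more set of barriers. I start with a barrier of 17.0 kcal/mol in electronic energy above the separated molecules at B3LYP-D3(BJ)/def2-SVP in the gas phase on the endo para path. Beside it I put a barrier of 12.1 kcal/mol in electronic energy above the separated molecules at B3LYP-D3(BJ)/def2-SVP in the gas phase on the exo meta path. Next comes a barrier of 18.4 kcal/mol in electronic energy above the separated molecules at B3LYP-D3(BJ)/def2-SVP in the gas phase on the exo para path. Then I have a barrier of 10.8 kcal/mol in electronic energy above the separated molecules at B3LYP-D3(BJ)/def2-SVP in the gas phase on the endo meta path.

Now I go to the product sides. I read a reaction energy of -15.2 kcal/mol in electronic energy between the separate, relaxed molecules of the two sides at ωB97M-V/def2-TZVP//B3LYP-D3(BJ)/def2-SVP in the gas phase on the endo para path. Beside it stands a reaction energy of -15.9 kcal/mol in electronic energy between the separate, relaxed molecules of the two sides at ωB97M-V/def2-TZVP//B3LYP-D3(BJ)/def2-SVP in the gas phase on the exo meta path. Next comes a reaction energy of -13.2 kcal/mol in electronic energy between the separate, relaxed molecules of the two sides at ωB97M-V/def2-TZVP//B3LYP-D3(BJ)/def2-SVP in the gas phase on the exo para path. Then I have a reaction energy of -16.8 kcal/mol in electronic energy between the separate, relaxed molecules of the two sides at ωB97M-V/def2-TZVP//B3LYP-D3(BJ)/def2-SVP in the gas phase on the endo meta path. Does the reaction energy go along with the barrier here? Among the four paths, in every pair that differs in both, the lower barrier in electronic energy above the separated molecules at ωB97M-V/def2-TZVP//B3LYP-D3(BJ)/def2-SVP in the gas phase goes with the lower reaction energy between the separate, relaxed molecules of the two sides; in two further pairs the barrier differs though the reaction energy does not.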